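`C=[CH:4][C:1](C)(C)[CH:7]=[O:2].[OH2:9]`

At the saddle point of this step the reacting atoms C1, C4, C7, O2, H9 and O9 form a ring of six atoms, and the step as drawn is `C=[CH:4][C:1](C)(C)[CH:7]=[O:2].[OH2:9]>>C=[CH:4][CH:7]([OH:2])[C:1](C)(C)[OH:9]`. A class here gathers steps in which the same bonds change; in this step a carbon-carbon bond forms, a carbon-oxygen bond forms, a hydrogen-oxygen bond forms, a carbon-carbon bond breaks, a hydrogen-oxygen bond breaks and a carbon-oxygen double bond becomes a single bond; its fellow members are steps that start from two molecules, from a public data set, recomputed here. Membership goes by the changing bonds and by which of them share an atom, not by what else the molecules bear; the largest member has 10 non-hydrogen atoms. The aldehyde `C=[CH:4][C:1](C)(C)[CH:7]=[O:2]` supplies four of those six atoms. C7 is the aldehyde carbon: it bears one hydrogen, is double-bonded to O2 and is joined to C1. C1 is a quaternary carbon that carries two methyl groups, C7 and C4. C4 is the inner carbon of a vinyl group, with one hydrogen of its own and a double bond to a methylene end. Water, `[OH2:9]`, supplies the other two atoms, O9 and H9. On the water side, O9-H9 breaks; C1-O9 forms at the quaternary carbon, and O2-H9 forms at the aldehyde oxygen, where C7-O2 drops to a single bond. On the carbon side, C1-C4 breaks and C7-C4 forms, which moves the vinyl group from C1 to C7. The product `C=[CH:4][CH:7]([OH:2])[C:1](C)(C)[OH:9]` is a diol with a new hydroxyl group on each of C1 and C7: C1 now bears its hydroxyl group beside the two methyl groups, and C7 bears its hydroxyl group, the vinyl group and its hydrogen. The two barriers told here count from the separated molecules; in this class two molecules meet at the saddle point; all at B3LYP-D3(BJ)/def2-SVP, geometries and harmonic frequencies too, as ideal gases at 298.15 K and 1 atm each. A free energy of activation holds more than the electronic barrier: the changes in zero-point energy and thermal enthalpy, and the entropy change times minus the temperature. In electronic energy the barrier is 49.2 kcal/mol, in free energy 59.8 kcal/mol: this step's correction comes to +10.6 kcal/mol. The entropy term alone comes to +11.4 kcal/mol: at the saddle point two molecules move as one unit, and free motion has turned into vibration. Four in five of 33 counted steps of the class show a correction from +9.7 kcal/mol to +11.7 kcal/mol, median +10.9 kcal/mol; this step's correction lies inside that range. For a further step of the class: its electronic barrier plus 10.9 kcal/mol, margin 1.2 kcal/mol: enough in at least four of five counted steps. Applied here the rule yields 60.1 kcal/mol, the calculation 59.8 kcal/mol; that leaves 0.3 kcal/mol, which is inside the margin.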